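Look first at what sits on the reacting atoms of `CC(C)C/[CH:7]=[CH:2]/[CH2:4][O:1][C:8](C)=[CH2:3]`. O1 is an ether oxygen, joined to the methylene C4 on one side and to C8 on the other. C8 carries a methyl group and a double bond to the terminal methylene C3. C4 is attached to C2, and C2 is double-bonded to C7, which bears an isobutyl chain. What has to happen to reach `CC(C)C[C@H:7]([CH2:3][C:8](C)=[O:1])[CH:2]=[CH2:4]`? C3-C7 forms and O1-C4 breaks. C8-O1 rises to a double bond, and so does C4-C2. C3-C8 drops to a single bond, as does C2-C7. At the transition state the reacting atoms form a ring of six atoms, in the chair shape.

How high would you place this climb with no computer at hand? The forecaster reasoned that the alkyl chain on C7 would neither help nor hinder much. It thought that the methyl group on C8 would steady the developing ketone slightly. The forecaster judged that gas-phase rearrangements of this type should share a common range of barriers, and it expected the chair to be the easier of the two cyclic shapes. For the reaction energy, the forecaster argued that the strong carbonyl group made from an enol ether should release energy firmly. It thought that the methyl group on the carbonyl carbon would add something, while it expected the product's less substituted alkene to take some back.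

Before any energy, a convention: barriers are counted from the reactant at its lowest located minimum; unless something else is named they are given in electronic energy, in the gas phase, at ωB97M-V/def2-TZVP//B3LYP-D3(BJ)/def2-SVP. On that footing the calculation finds a 32.7 kcal/mol barrier in electronic energy above the reactant at its lowest located minimum at ωB97M-V/def2-TZVP//B3LYP-D3(BJ)/def2-SVP in the gas phase. The blind forecast of 29.0 kcal/mol for the barrier in electronic energy above the reactant at its lowest located minimum at ωB97M-V/def2-TZVP//B3LYP-D3(BJ)/def2-SVP in the gas phase lies 3.7 kcal/mol under the calculated value. As for the energy of the whole step, the blind forecast of -18.0 kcal/mol for the reaction energy in electronic energy between the separate, relaxed molecules of the two sides at ωB97M-V/def2-TZVP//B3LYP-D3(BJ)/def2-SVP in the gas phase lies 0.4 kcal/mol over the calculated value and counts as a hit.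

Is that the only barrier this saddle point has? Change the kind of energy and see. With vibrations at rest included you get a 31.5 kcal/mol barrier in electronic energy with zero-point energy above the reactant at its lowest located minimum at ωB97M-V/def2-TZVP//B3LYP-D3(BJ)/def2-SVP in the gas phase. Next, going from electronic energy to enthalpy at B3LYP-D3(BJ)/def2-SVP in the gas phase lowers the barrier, counted from the reactant at its lowest located minimum, by 1.6 kcal/mol. The free energy of activation is the difference in free energy between the transition state and the chosen starting point, with thermal and entropic terms included. In its harmonic form the saddle point stands at a 32.9 kcal/mol barrier in free energy (harmonic, 1 atm) above the reactant at its lowest located minimum at ωB97M-V/def2-TZVP//B3LYP-D3(BJ)/def2-SVP in the gas phase. Treating the soft vibrations with care yields a 32.3 kcal/mol barrier in free energy (low modes after Grimme, 1 atm) above the reactant at its lowest located minimum at ωB97M-V/def2-TZVP//B3LYP-D3(BJ)/def2-SVP in the gas phase. At the other standard state you read a 32.3 kcal/mol barrier in free energy (low modes after Grimme, 1 M) above the reactant at its lowest located minimum at ωB97M-V/def2-TZVP//B3LYP-D3(BJ)/def2-SVP in the gas phase.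

And from where do you count? Take the other starting point, and the same saddle point shows a 28.8 kcal/mol barrier in electronic energy above the minimum at the reactant end of the path at ωB97M-V/def2-TZVP//B3LYP-D3(BJ)/def2-SVP in the gas phase.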